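Let me take the drawn step as it stands: `c1cc2c([n:5]c1)n(C(c1cccc(c1)C)=O)cc2Br.c1cc(ccc1F)[CH2:6][Br:8]>>c1ccc2c(n(C(=O)c3cc(C)ccc3)cc2Br)[n+:5]1[CH2:6]c1ccc(F)cc1.[Br-:8]`.

The forecaster thought that two neutral partners would become a cation and an anion here. The drawing shows a substitution of halide by a pyridine-type nitrogen. The forecaster reasoned that N5 would attack C6 from behind and push the bromide out. It reasoned that the separating charges would be paid for entirely in the electronic energy. Only the attraction between the nascent ions should help. The forecaster expected the bromide to move out a good distance before the new bond could compensate. The benzylic ring should help somewhat by spreading charge at C6. The forecaster expected both partial bonds to be somewhat long.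

Then the nucleophile. The forecaster judged N5 to be poorer than the nitrogen of plain pyridine. It reasoned that the acyl group on the neighbouring nitrogen would pull electron density away. The ring bromine should withdraw a little more. The forecaster thought that the acyl group would need some twisting near N5, and that this would add to the barrier. The large substrate might ease the separating charge in return.

The forecaster concluded with one figure for the barrier. It expected C6-Br8 to be clearly stretched at the transition state. It expected N5-C6 to be clearly longer there than in the product.

I write that forecast down and stop there. Now I go to the calculation.

The source of both energies and geometries is the neural network potential OrbMol v2. Numbers mean gas-phase electronic energy, counted from the two partners' complex, save where noted.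

The height of the climb is my first question. The calculation gives a 36.4 kcal/mol barrier. The blind guess of 25.0 kcal/mol for the barrier was 11.4 kcal/mol too low. One starting conformer underlies the barrier.

Next I want the shape of the saddle point. I read an angle N5-C6-Br8 of 166° in the transition structure.

Now I ask how far each bond has changed in that picture. Charges and Wiberg bond orders stem from GFN2-xTB. I note a bond order of 0.39 for N5-C6 at the saddle point and a bond order of 0.40 for C6-Br8.

I take the lengths one bond at a time. For the breaking bond I read C6-Br8 at 1.96 Å at the path's start and C6-Br8 at 2.66 Å in the transition structure. The guess of 2.50 Å for C6-Br8 was 0.16 Å too short.

One bond remains. The forming bond shows N5-C6 measuring 1.49 Å at the path's product end and N5-C6 at 1.93 Å in the transition structure. The forecast of 2.05 Å for N5-C6 ended up 0.12 Å too long. The potential imitates ωB97M-V in def2-TZVPD.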